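Which bonds have to be made and which broken in `[CH:1]#[N+:6][CH2-:3].O=[N+]([O-])c1cccc([C:5]#[CH:2])c1>>O=[N+]([O-])c1cccc([C:5]2=[CH:2][CH2:3][N:6]=[CH:1]2)c1`?

Two bonds have to be made, C1-C5 and C3-C2; as for bonds to break, the drawing has none. As drawn, from left to right, this step is a 1,3-dipolar cycloaddition of a nitrile ylide to an alkyne.

Take the left side one molecule at a time. The nitrile ylide `[CH:1]#[N+:6][CH2-:3]` is a chain of three heavy atoms. C1, a carbon with one hydrogen, is triply bonded to N6, which bears the formal positive charge. N6 is singly bonded to C3, a methylene end with the formal negative charge.

The alkyne `[CH:2]#[C:5]c1cccc([N+](=O)[O-])c1` is a benzene ring with a nitro group and an ethynyl group in a meta relation. C5 is the alkyne carbon attached to that ring, and C2 is the terminal alkyne carbon, with one hydrogen.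

The right side is one molecule, `O=[N+]([O-])c1cccc([C:5]2=[CH:2][CH2:3][N:6]=[CH:1]2)c1`. Its new five-membered ring runs through C5, C2, C3, N6 and C1, and it carries the nitrophenyl group on C5. In this ring, C5 and C2 share a double bond, where the alkyne had a triple bond. C1 and N6 also share a double bond, where the ylide had a triple bond. The formal charges on N6 and C3 are gone.

The energies are electronic, in the gas phase; one set of geometries, optimised at B3LYP-D3(BJ)/def2-SVP, serves both levels; each reaction energy is taken between the separate, relaxed molecules of the two sides. This step's reaction energy is -92.6 kcal/mol at B3LYP-D3(BJ)/def2-SVP and -95.4 kcal/mol at ωB97M-V/def2-TZVP; the shift is -2.8 kcal/mol. In this class, with 296 steps counted, the same change of level shifts the reaction energy by -2.9 kcal/mol in the median, by -4.5 kcal/mol to -2.2 kcal/mol in eight of ten; among those counted, this step lies inside that span. For a further step in this class, the estimate of the reaction energy at ωB97M-V/def2-TZVP is the value at B3LYP-D3(BJ)/def2-SVP less 2.9 kcal/mol, usually to within 1.6 kcal/mol, as far as that span reaches from the median; the margin is on the shift between the two levels alone, not on how accurate either level is. On this step: -92.6 kcal/mol less 2.9 kcal/mol gives -95.5 kcal/mol; at ωB97M-V/def2-TZVP the calculation gives -95.4 kcal/mol, a gap of 0.1 kcal/mol, inside the margin.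

How often such an estimate holds was counted on some computed cases of the class; for further cases it may hold less often.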